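Let us put the step on the board and read it slowly: `Cc1ccc(C[C:2]#[CH:4])cc1.C[S:7][OH:1]>>Cc1ccc(C/[CH:2]=[CH:4]/[S@@:7](C)=[O:1])cc1`.

On the left partner, C4 is the end of the triple bond and still carries its own hydrogen. C2, the other carbon of the triple bond, carries a methylene group, and that methylene group leads on to a benzene ring with a methyl group at the opposite ring position. On the right partner, S7 carries a methyl group and O1, and O1 carries H1, the hydrogen we need to watch.

Now we compare the two sides of the arrow. On the right, S7 is attached to C4 and the former H1 stands on C2, while O1 stays on S7 and has lost its hydrogen. So C4-S7 forms, C2-H1 forms and O1-H1 breaks: two bonds form and one breaks. C2-C4, drawn triple on the left, is drawn double on the right, and O1-S7 goes from single to double. The benzene ring, its methyl group, the methylene link and the methyl group on S7 appear unchanged on the right.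

The step drawn here, read from left to right, is a syn addition of a sulfenic acid to an alkyne over five centres, giving the vinyl sulfoxide.

Two conventions go on the board beside the drawing. By bond order is meant the Wiberg bond order in the IAO basis. For the energies, barriers are counted from the complex of the two partners; unless something else is named they are given in electronic energy, in the gas phase, at B3LYP-D3(BJ)/def2-SVP.

We now walk along the path from the reactant end. The path runs in one stage. Where on that path does the transition state lie? 43% of the stretch of the path in which the bonds change lies before the transition state. At that place we look at the two bonds to H1 and at C4-S7. 43% of the way along the stretch of the path in which the bonds change the electronic energy at B3LYP-D3(BJ)/def2-SVP in the gas phase lies 20.3 kcal/mol above the complex of the two partners; C2-H1 measures 1.44 Å (bond order 0.36), C4-S7 measures 2.36 Å (0.40), O1-H1 measures 1.17 Å (0.51).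

How high is the barrier? The calculation gives a barrier in electronic energy above the complex of the two partners at B3LYP-D3(BJ)/def2-SVP in the gas phase that comes to 20.3 kcal/mol. Right beside it stands a barrier in electronic energy above the complex of the two partners at ωB97M-V/def2-TZVP//B3LYP-D3(BJ)/def2-SVP in the gas phase that comes to 23.3 kcal/mol.

How far have the bond changes come by the transition state? Judged by how far the bond changes have come at the transition state, 41% on average (under 40% early, over 60% late), the transition state is central; the per cent of the stretch says where it lies on the way, which is another measure.

Do O1-H1 and C2-H1 change together, or does one run ahead of the other? Along the path O1-H1 and C2-H1 change together. O1-H1 and C2-H1 are about equally far along at the transition state.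

At what stage has each of the three drawn bonds made half of its change? C2-H1 has made half of its change by 46% of the stretch of the path in which the bonds change, C4-S7 has made half of its change by 45% of that stretch, and O1-H1 has made half of its change by 45% of that stretch.

We stay with C2-H1, C4-S7 and O1-H1 and go on along the stretch. 98% of the way along the stretch of the path in which the bonds change the electronic energy at B3LYP-D3(BJ)/def2-SVP in the gas phase lies 7.0 kcal/mol below the complex of the two partners; C2-H1 measures 1.10 Å (bond order 0.86), C4-S7 measures 1.88 Å (0.83), O1-H1 measures 1.86 Å (0.06).

At 98% of that stretch the path is not yet at its end: the energy there lies 8.1 kcal/mol above the minimum at the product end of the path. Across the whole step the calculation finds a -15.1 kcal/mol reaction energy in electronic energy between the minima at the two ends of the path at B3LYP-D3(BJ)/def2-SVP in the gas phase. Oxidised sulfur needs a larger basis than def2-SVP. On the same geometries the more reliable ωB97M-V/def2-TZVP gives this step a reaction energy of -23.7 kcal/mol.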